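Which bonds have to be made and broken here? Read them off the drawing: `Fc1c(F)c(F)c([C:8]#[N+:5][CH-:4][C:2](C(F)(F)F)=[CH2:3])c(F)c1F>>Fc1c(F)c(F)c([C:8]2=[N:5][CH:4]=[C:2](C(F)(F)F)[CH2:3]2)c(F)c1F`. C8-C3 forms, joining the methylene end C3 to C8, the carbon that carries the pentafluorophenyl ring. C8-N5 goes from triple to double, C2-C3 drops to a single bond and C4-C2 rises to a double bond. The formal charges on N5 and C4 are gone on the right-hand side. The product is `Fc1c(F)c(F)c(C2=NC=C(C(F)(F)F)C2)c(F)c1F`, and you can count a five-membered ring in it. The step drawn here, read from left to right, is a 1,5-electrocyclisation of a C-vinyl nitrile ylide.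

So what do you want to know? How high is the barrier to closing C8-C3, and does "the barrier" stay one number when you change what you count? Before any number, you need the convention: unless something else is named, an energy here is an electronic energy at ωB97M-V/def2-TZVP on geometries from B3LYP-D3(BJ)/def2-SVP in the gas phase and a barrier is counted from the minimum at the reactant end of the path. On that footing the closure has a 10.5 kcal/mol barrier at ωB97M-V/def2-TZVP//B3LYP-D3(BJ)/def2-SVP in the gas phase, in electronic energy, above the minimum at the reactant end of the path.

Now walk through the kinds of energy. Zero-point energy is the vibrational energy that a molecule keeps even in its lowest vibrational state. Include it and you get a 10.1 kcal/mol barrier at ωB97M-V/def2-TZVP//B3LYP-D3(BJ)/def2-SVP in the gas phase, in electronic energy with zero-point energy, above the minimum at the reactant end of the path. What about enthalpy? The calculation has a 9.6 kcal/mol barrier at ωB97M-V/def2-TZVP//B3LYP-D3(BJ)/def2-SVP in the gas phase, in enthalpy, above the minimum at the reactant end of the path. Free energy comes next, and there you read an 11.0 kcal/mol barrier at ωB97M-V/def2-TZVP//B3LYP-D3(BJ)/def2-SVP in the gas phase, in free energy (harmonic, 1 atm), above the minimum at the reactant end of the path. And the low modes? Give them their own treatment and you arrive at a 10.7 kcal/mol barrier at ωB97M-V/def2-TZVP//B3LYP-D3(BJ)/def2-SVP in the gas phase, in free energy (low modes after Grimme, 1 atm), above the minimum at the reactant end of the path. What of the standard state? Change it and the harmonic treatment comes out as an 11.0 kcal/mol barrier at ωB97M-V/def2-TZVP//B3LYP-D3(BJ)/def2-SVP in the gas phase, in free energy (harmonic, 1 M), above the minimum at the reactant end of the path. With the low modes treated the other way, the same change leaves you a 10.7 kcal/mol barrier at ωB97M-V/def2-TZVP//B3LYP-D3(BJ)/def2-SVP in the gas phase, in free energy (low modes after Grimme, 1 M), above the minimum at the reactant end of the path. The level of the geometries answers the same question for free energy. At B3LYP-D3(BJ)/def2-SVP in the gas phase, free energy (harmonic, 1 atm) in place of electronic energy moves the barrier, counted from the minimum at the reactant end of the path, by 0.5 kcal/mol: the two values count as about the same.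

Next, keep the geometries and change the level of theory. One set of structures, the saddle point and the minima on both sides as optimised at B3LYP-D3(BJ)/def2-SVP, gives a barrier in electronic energy above the minimum at the reactant end of the path in the gas phase of 12.6 kcal/mol at B3LYP-D3(BJ)/def2-SVP, 13.4 kcal/mol at M06-2X/def2-TZVP, 11.7 kcal/mol at ωB97X-D/6-311+G(d,p) and 10.5 kcal/mol at ωB97M-V/def2-TZVP. How far does each move from the geometry's own level? In electronic energy in the gas phase, the change from B3LYP-D3(BJ)/def2-SVP to M06-2X/def2-TZVP//B3LYP-D3(BJ)/def2-SVP moves the barrier, counted from the minimum at the reactant end of the path, by 0.8 kcal/mol: the two values count as about the same. In electronic energy in the gas phase, the change from B3LYP-D3(BJ)/def2-SVP to ωB97X-D/6-311+G(d,p)//B3LYP-D3(BJ)/def2-SVP moves the barrier, counted from the minimum at the reactant end of the path, by 0.9 kcal/mol: the two values count as about the same.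

Where does the step lead? The closure has a reaction energy of -42.3 kcal/mol at B3LYP-D3(BJ)/def2-SVP in the gas phase, in electronic energy, between the minima at the two ends of the path. It also has a reaction energy of -49.8 kcal/mol at ωB97M-V/def2-TZVP//B3LYP-D3(BJ)/def2-SVP in the gas phase, in electronic energy, between the minima at the two ends of the path.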